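`C=C/[CH:7]=[CH:9]\[CH:5]=[CH:3]/[CH2:1]c1ccc([N+](=O)[O-])cc1>>C=C[CH2:7]/[CH:9]=[CH:5]\[CH:3]=[CH:1]\c1ccc([N+](=O)[O-])cc1`

`C=C/[CH:7]=[CH:9]\[CH:5]=[CH:3]/[CH2:1]C1CCC1>>C=C[CH2:7]/[CH:9]=[CH:5]\[CH:3]=[CH:1]\C1CCC1`

Taken from left to right as drawn, each of the two reactions is a [1,5]-sigmatropic hydrogen shift.

Both reactions are built on one open chain of seven carbon atoms, with the named atoms lying along it in the sequence C1, C3, C5, C9, C7 and a vinyl group on C7. One account of the bond changes serves for both. On the left-hand side, the labelled stretch of the chain holds the double bonds C7-C9 and C3-C5, and C1 is saturated, with two hydrogens, one of them H1. On the right-hand side stands an isomer of that chain, in which H1-C7 forms and H1-C1 is gone. C7 is now a saturated carbon with two hydrogens, and C1 has one hydrogen. C1-C3 rises to a double bond. C5-C9 rises to a double bond. C3-C5 drops to a single bond. C9-C7 drops to a single bond.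

The one group changed is the substituent on C1. The 4-nitrophenyl member carries there a benzene ring, bound through one ring carbon, with a nitro group on the ring carbon opposite. The cyclobutyl member carries there a ring of four carbon atoms, also bound through one ring carbon. On the left-hand side this group stands on C1, an atom whose bonds change, and that atom also bears H1. On the right-hand side it stands on C1 again, now doubly bonded to C3. Three chain atoms, C3, C5 and C9, separate C1 from C7 on both sides.

Lower means further towards the negative; at 1.0 kcal/mol or less apart, two reaction energies are too close to call; both reaction energies are defined alike: the difference between the reactant and the product, each at its lowest located minimum, with the left-hand side subtracted; the four reaction energies are computed at B3LYP-D3(BJ)/def2-SVP for the gas phase; the four numbers rest on the structures optimised at B3LYP-D3(BJ)/def2-SVP, on which the harmonic frequencies are computed at the same level; in the free energies the temperature is 298.15 K and each molecule is an ideal gas at 1 atm.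

In electronic energy the reaction energy of the 4-nitrophenyl member is 0.6 kcal/mol and that of the cyclobutyl member 4.9 kcal/mol: a difference of 4.3 kcal/mol, and the 4-nitrophenyl member lies lower.

For the reaction energy in free energy the calculation returns 0.4 kcal/mol for the 4-nitrophenyl member and 4.0 kcal/mol for the cyclobutyl member; the 4-nitrophenyl member's reaction energy is the lower of the two, by 3.6 kcal/mol.

On paper, the cyclobutyl member's reaction forwards and the 4-nitrophenyl member's backwards add up to an exchange, whose energy is the cyclobutyl member's reaction energy less the 4-nitrophenyl member's.

The shifts from electronic energy to free energy are -0.2 kcal/mol (the 4-nitrophenyl member) and -0.9 kcal/mol (the cyclobutyl member); the difference between the two changes by 0.7 kcal/mol, from +4.3 kcal/mol to +3.6 kcal/mol.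

Within the class (206 counted pairs from 137 reactions), 0.4 kcal/mol is the median size of a difference's change, 0.4 kcal/mol that of a reaction energy's shift; in eight pairs out of ten the change is 0.8 kcal/mol or less; ranking is possible in electronic energy for 120 pairs: in free energy the ranking comes out the same in 101, opposite in none, too close to call in 19; the pairs counted for the class include this pair.

If a pair is a new one of this class, estimate the difference in free energy by the one in electronic energy; eight times out of ten the two lie within 0.8 kcal/mol; the lower member stays the lower in 101 of 120 pairs that can be ranked; single reaction energies are shifted no more than differences in this class: 0.4 kcal/mol against 0.4 kcal/mol in the median; whether the harmonic treatment is right in itself, these counts do not say.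

This pair's own difference changes by 0.7 kcal/mol between the two settings, within the rule's 0.8 kcal/mol; the 4-nitrophenyl member stays the lower member, in electronic energy and in free energy.

How often such an estimate holds was counted on some computed cases of the class; for further cases it may hold less often.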